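The starting material is a five-membered ring, drawn here with what it gives: `Clc1ccc([C:3]2=[CH:6][C:2](=[O:8])[C:1](=[O:5])[O:4]2)cc1>>Clc1ccc([C:3]([CH:6]=[C:2]=[O:8])=[O:4])cc1.[C-:1]#[O+:5]`. C1 carries the carbonyl oxygen O5 and stands between the ring oxygen O4 and C2. C2 carries a second carbonyl oxygen, O8, and the two carbonyl groups sit next to each other. O4 also joins C3, which carries the para-chlorophenyl ring and a double bond to C6. The bonds that break are O4-C1 and C1-C2, and C1 leaves with O5. C6-C3 drops to a single bond, O4-C3 rises to a double bond, C2-C6 rises to a double bond and C1-O5 rises to a triple bond.

As drawn, from left to right, this step is a loss of carbon monoxide from a furan-2,3-dione to an alpha-oxoketene.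

The forecaster reasoned that the bond between the two carbonyl carbons C1 and C2 was already weak. It reasoned that a lone pair on O4 could push electron density toward C3, and that the chlorophenyl ring would help by conjugation. The forecaster expected the slide into the ketene to need little reorganization. The forecaster assumed that losing two sigma bonds would cost energy, and that the triple bond of carbon monoxide and the new conjugated system would pay for them only in part. It concluded that the step should end above its start.

Now the height of the climb. The level is ωB97M-V/def2-TZVP//B3LYP-D3(BJ)/def2-SVP in the gas phase and the energies are given in electronic energy, unless something else is named; a barrier is counted from the reactant at its lowest located minimum. The calculation finds a barrier in electronic energy above the reactant at its lowest located minimum at ωB97M-V/def2-TZVP//B3LYP-D3(BJ)/def2-SVP in the gas phase that comes to 27.8 kcal/mol. For that climb, the blind forecast of 32.0 kcal/mol for the barrier in electronic energy above the reactant at its lowest located minimum at ωB97M-V/def2-TZVP//B3LYP-D3(BJ)/def2-SVP in the gas phase came out 4.2 kcal/mol too high.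

Other methods can be tried on the same structures. With the saddle point and the minima on both sides kept as optimised at B3LYP-D3(BJ)/def2-SVP, the barrier in electronic energy above the reactant at its lowest located minimum in the gas phase comes to 28.2 kcal/mol at B3LYP-D3(BJ)/def2-SVP, 27.4 kcal/mol at B3LYP/6-31G(d), 27.2 kcal/mol at B3LYP-D3(BJ)/6-31G(d), 29.8 kcal/mol at ωB97X-D/def2-TZVP and 27.8 kcal/mol at ωB97M-V/def2-TZVP. Swapping method on those fixed structures, in electronic energy in the gas phase, the change from B3LYP-D3(BJ)/def2-SVP to B3LYP/6-31G(d)//B3LYP-D3(BJ)/def2-SVP moves the barrier, counted from the reactant at its lowest located minimum, by 0.8 kcal/mol, which counts as about the same. For the next swap, in electronic energy in the gas phase, the change from B3LYP-D3(BJ)/def2-SVP to B3LYP-D3(BJ)/6-31G(d)//B3LYP-D3(BJ)/def2-SVP lowers the barrier, counted from the reactant at its lowest located minimum, by 1.1 kcal/mol. And for the third swap, in electronic energy in the gas phase, the change from B3LYP-D3(BJ)/def2-SVP to ωB97X-D/def2-TZVP//B3LYP-D3(BJ)/def2-SVP raises the barrier, counted from the reactant at its lowest located minimum, by 1.5 kcal/mol.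

Solvent comes last, with two continuum treatments of each of two solvents. Going from the gas phase to a conductor-like polarizable continuum model of toluene at B3LYP-D3(BJ)/def2-SVP, in electronic energy, raises the barrier, counted from the reactant at its lowest located minimum, by 1.9 kcal/mol. With the second treatment of that solvent, going from the gas phase to the SMD (solvation model based on density) continuum model of toluene at B3LYP-D3(BJ)/def2-SVP, in electronic energy, raises the barrier, counted from the reactant at its lowest located minimum, by 3.0 kcal/mol. Turning to the other solvent, going from the gas phase to a conductor-like polarizable continuum model of acetonitrile at B3LYP-D3(BJ)/def2-SVP, in electronic energy, raises the barrier, counted from the reactant at its lowest located minimum, by 3.5 kcal/mol. Its second treatment completes the set: going from the gas phase to the SMD (solvation model based on density) continuum model of acetonitrile at B3LYP-D3(BJ)/def2-SVP, in electronic energy, raises the barrier, counted from the reactant at its lowest located minimum, by 4.7 kcal/mol.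

Where the step leads comes next. The path closes with a reaction energy of 12.1 kcal/mol in electronic energy between the minima at the two ends of the path at ωB97M-V/def2-TZVP//B3LYP-D3(BJ)/def2-SVP in the gas phase. It also has a reaction energy of 19.0 kcal/mol in electronic energy between the minima at the two ends of the path at B3LYP-D3(BJ)/def2-SVP in the gas phase. The step also has a reaction energy of 14.0 kcal/mol in electronic energy between the separate, relaxed molecules of the two sides at ωB97M-V/def2-TZVP//B3LYP-D3(BJ)/def2-SVP in the gas phase. The blind forecast of 7.0 kcal/mol for the reaction energy in electronic energy between the separate, relaxed molecules of the two sides at ωB97M-V/def2-TZVP//B3LYP-D3(BJ)/def2-SVP in the gas phase came out 7.0 kcal/mol too low.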